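The question is what happens along the step `C/[N:1]=[C:9](\C)[O:2][c:3]1ccccc1C(F)(F)F>>C[N:1]([C:9](C)=[O:2])[c:3]1ccccc1C(F)(F)F`: which bonds change, how high the barrier is and where the transition state lies.

In the reactant `C/[N:1]=[C:9](\C)[O:2][c:3]1ccccc1C(F)(F)F`, N1 carries a methyl group and stands in a double bond to C9. C9 carries a second methyl group and a single bond to O2, and O2 is bonded to C3, a carbon of the benzene ring. The ring carbon next to C3 carries the trifluoromethyl group. In the product `C[C:9](=[O:2])[N:1](C)[c:3]1ccccc1C(F)(F)F`, the ring sits on N1, which keeps its methyl group, and O2 is doubly bonded to C9. As drawn, C3-N1 forms and C3-O2 breaks. C9-N1 drops to a single bond, and O2-C9 rises to a double bond.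

As drawn, from left to right, this step is a Chapman rearrangement.

The forecaster pictured N1 attacking C3 within a cyclic arrangement of N1, C9, O2 and C3. The forecaster reasoned that substitution at such a ring carbon should be expensive. It thought the trifluoromethyl group would lower the cost by withdrawing electron density from the ring. The forecaster concluded that the barrier should reflect that cost, that help and the large driving force. The forecaster expected N1 to begin bonding to C3 before the carbon-oxygen bond had lengthened much. It reasoned that the ring should accumulate charge before the leaving group departs. The forecaster argued that the large driving force should keep the transition state from lying late. It assumed that the cyclic arrangement would keep the two bond changes coupled, so it expected a single continuous stage and a central transition state.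

For the calculated path, the level is B3LYP-D3(BJ)/def2-SVP in the gas phase and the energies are given in electronic energy, unless something else is named; a barrier is counted from the minimum at the reactant end of the path. The bond orders are of Wiberg's kind, in the IAO basis.

As to the shape of the path, the blind forecast that the path would run in one stage holds: the path has a single stage.

On the bonds at C3, 49% into the stretch of the path in which the bonds change, the electronic energy at B3LYP-D3(BJ)/def2-SVP in the gas phase stands at 36.7 kcal/mol above the minimum at the reactant end of the path; C3-N1 is 1.78 Å long (bond order 0.56), C3-O2 is 1.65 Å long (0.62).

Where does the transition state lie? The transition state comes at 47% of the stretch of the path in which the bonds change. The blind forecast that the transition state would be central holds: the two forming and breaking bonds have made 45% of their change in bond order at the transition state, on average: by that measure (under 40% early, over 60% late) it is central; where it lies on the way, in per cent of the stretch, is another measure.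

How high is the climb? The calculation gives a barrier in electronic energy above the minimum at the reactant end of the path at ωB97M-V/def2-TZVP//B3LYP-D3(BJ)/def2-SVP in the gas phase that comes to 37.5 kcal/mol. The path itself has a barrier in electronic energy above the minimum at the reactant end of the path at B3LYP-D3(BJ)/def2-SVP in the gas phase that comes to 36.7 kcal/mol. The blind forecast of 36.0 kcal/mol for the barrier in electronic energy above the minimum at the reactant end of the path at B3LYP-D3(BJ)/def2-SVP in the gas phase came out 0.7 kcal/mol too low, which counts as a hit.

In what sequence do C3-N1 and C3-O2 change? C3-N1 is half changed at 44% of the stretch of the path in which the bonds change, and C3-O2 is half changed at 57% of that stretch. The blind forecast that C3-N1 would change before C3-O2 along the path has the numbers leaning for it: they put C3-N1 ahead, though not by enough on every measure for a firm call.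

For C3-N1 and C3-O2, 100% into the stretch of the path in which the bonds change, the electronic energy at B3LYP-D3(BJ)/def2-SVP in the gas phase stands at 3.0 kcal/mol above the minimum at the reactant end of the path; C3-N1 is 1.48 Å long (bond order 0.95), C3-O2 is 2.19 Å long (0.06).

The point at 100% of that stretch is not the path's end: its energy stands 20.6 kcal/mol above the minimum at the product end of the path. The step has a -17.6 kcal/mol reaction energy in electronic energy between the minima at the two ends of the path at B3LYP-D3(BJ)/def2-SVP in the gas phase.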